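`O=[C:7]1[O:6][C@@H:4]2[CH:3]=[CH:5][C@@:10]1(F)[CH:8]=[C:2]2C(F)F>>O=[C:7]=[O:6].FC(F)[c:2]1[cH:4][cH:3][cH:5][c:10](F)[cH:8]1`

`O=[C:7]1[O:6][C@H:4]2[CH:3]=[CH:5][C@:10]1(C(F)(F)F)[CH:8]=[C:2]2C(F)F>>O=[C:7]=[O:6].FC(F)[c:2]1[cH:4][cH:3][cH:5][c:10](C(F)(F)F)[cH:8]1`

The two reactions shown share their class: either one, taken from left to right as drawn, is a retro-Diels-Alder loss of carbon dioxide from the bicyclic adduct of a 2-pyrone and an alkyne.

The single change between the two structures is the group on C10: a fluorine atom in the fluoro member, a trifluoromethyl group in the trifluoromethyl member. On the left-hand side of each reaction stands one bicyclic molecule. Its six-membered carbon ring runs C2, C4, C3, C5, C10, C8 and carries double bonds at C5-C3 and C8-C2, and a lactone bridge of two atoms, C7 with its carbonyl oxygen and O6, spans that ring from C10 to C4. On the right-hand side stand two separate molecules: carbon dioxide, built from the bridge, and a benzene ring made up of the six ring carbons, with a difluoromethyl group on C2. Two bonds are gone in both members, C10-C7 and C4-O6. O6-C7 rises to a double bond in carbon dioxide. C10-C5, C10-C8, C3-C4 and C4-C2, single on the left, gain double-bond character in the benzene ring, and C5-C3 and C8-C2, double on the left, become ring bonds of that benzene. On the left-hand side the changed group sits directly on C10, a bridgehead carbon and one end of the breaking bond to C7. On the right-hand side it stands on the same atom, now a ring carbon of the benzene with C5 and C8 as neighbours.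

Lower means more negative or less positive, and a lower member is named only where the two differ by more than 1.0 kcal/mol; what is compared throughout is the reaction energy at B3LYP-D3(BJ)/def2-SVP in the gas phase; neither kind of energy has structures of its own: structures and harmonic frequencies are those of B3LYP-D3(BJ)/def2-SVP; a reaction energy is, for both members, the difference between the separate, relaxed molecules of the two sides, left-hand side subtracted from right-hand side; the zero-point-corrected energy of a molecule is its electronic energy together with what its harmonic vibrations hold at absolute zero.

The fluoro member's reaction energy in electronic energy amounts to -52.2 kcal/mol, the trifluoromethyl member's to -49.5 kcal/mol; the two differ by 2.7 kcal/mol, with the fluoro member the lower.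

Taken in the zero-point-corrected energy, the reaction energy is -53.9 kcal/mol in the fluoro member's case and -51.3 kcal/mol in the trifluoromethyl member's: a difference of 2.6 kcal/mol, and the fluoro member lies lower.

The difference, the trifluoromethyl member's reaction energy less the fluoro member's, is itself a reaction energy: that of a formal exchange, the trifluoromethyl member's reaction run forwards and the fluoro member's run backwards.

Between electronic energy and the zero-point-corrected energy the shifts in reaction energy are -1.7 kcal/mol for the fluoro member, -1.8 kcal/mol for the trifluoromethyl member: the difference goes from +2.7 kcal/mol to +2.6 kcal/mol, a change of 0.1 kcal/mol.

For this class the count runs over 326 pairs, which draw on 245 reactions: a pair's difference changes by a median of 0.1 kcal/mol, against 1.8 kcal/mol for a reaction energy alone, both as sizes; in eight pairs out of ten the change is 0.2 kcal/mol or less; a lower member can be named in electronic energy in 247 pairs: in the zero-point-corrected energy the same member is lower in 240, the other in none, and the call is too close in 7; this pair is part of that count.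

In the case of one more pair from this class, no correction is applied: the difference in electronic energy is taken over in the zero-point-corrected energy, and eight times out of ten that misses by 0.2 kcal/mol or less; of the 247 ranked pairs the ranking survives in 240; for a single reaction energy the median shift is 1.8 kcal/mol, two times the difference's 0.1 kcal/mol or more; whether the harmonic treatment is right in itself, these counts do not say.

Held against that rule, this pair's difference changes by 0.1 kcal/mol, within the rule's 0.2 kcal/mol; and the fluoro member keeps the lower reaction energy from electronic energy to the zero-point-corrected energy.

How often such an estimate holds was counted on some computed cases of the class; for further cases it may hold less often.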